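On the left, `C[S@@:5]([CH2:4][CH:9]=[CH2:2])=[N:7]C=O`, sulfur S5 carries a methyl group, the methylene carbon C4 of an allyl chain and a double bond to nitrogen N7, and N7 bears a formyl group. On the right, `C[S:5][N:7](C=O)[CH2:2][CH:9]=[CH2:4]`, S5 has two neighbours, a methyl carbon and N7, each joined by a single bond, and N7 carries the formyl group and the methylene carbon C2 of an allyl chain. The step drawn here, read from left to right, is a [2,3] rearrangement of an allyl sulfilimine to an N-allyl sulfenamide. In the reactant, C2 is the end carbon of the alkene and C9 its inner carbon, which also bears C4. The new bond on the product side is C2-N7. C4-S5 breaks. C2-C9 drops to a single bond and C9-C4 rises to a double bond, with C4 as the end carbon of the product's alkene. S5 is drawn as a stereocentre on the left only. Both levels are run on one set of geometries, from B3LYP-D3(BJ)/def2-SVP; each reaction energy is taken between the reactant and the product, each at its lowest located minimum; the comparison is of electronic energies in the gas phase. At M06-2X/def2-TZVP this step's reaction energy is -22.9 kcal/mol; at ωB97M-V/def2-TZVP it is -22.3 kcal/mol; the shift is +0.6 kcal/mol. Over 70 counted steps of this class, the shift has its median at +1.2 kcal/mol; +0.4 kcal/mol to +1.8 kcal/mol holds eight of ten; this step is among those counted and lies inside that span. Given a further step of the class, the reaction energy at ωB97M-V/def2-TZVP is estimated as the one at M06-2X/def2-TZVP plus 1.2 kcal/mol, allowing 0.8 kcal/mol (how far that span reaches from its median); what the margin covers is the shift's spread among the counted steps, not the error of either level; the margin, 0.8 kcal/mol, is more than half of the median's 1.2 kcal/mol: the rule tells which way the reaction energy shifts rather than by how much. This step by the rule: -22.9 kcal/mol plus 1.2 kcal/mol comes to -21.7 kcal/mol, where ωB97M-V/def2-TZVP gives -22.3 kcal/mol; the two values lie 0.6 kcal/mol apart, inside the margin; taken over unchanged, the value at M06-2X/def2-TZVP would lie just as far, 0.6 kcal/mol, from the one at ωB97M-V/def2-TZVP.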